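`CC[C:1](=O)[N:2](C)/[CH:9]=[N:5]/c1ccc(C#N)cc1`

Start with what sits where. A propanoyl group hangs on N2, and its carbonyl carbon is C1. N2 also carries a methyl group and is joined to C9, a carbon with one hydrogen on it. C9 is double-bonded to N5, and N5 holds an aryl ring with a cyano group at the para position. The step as drawn is `CC[C:1](=O)[N:2](C)/[CH:9]=[N:5]/c1ccc(C#N)cc1>>CC[C:1](=O)[N:5](c1ccc(C#N)cc1)/[CH:9]=[N:2]/C`

As drawn, from left to right, this step is a 1,3-shift of an acyl group between the two nitrogens of an amidine.

C1-N5 forms and C1-N2 breaks, so the acyl group ends up on the aryl nitrogen. N2-C9 rises to a double bond and C9-N5 drops to a single bond. N2 keeps its methyl group throughout, and N5 keeps its ring.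

How hard should that be, from the structures alone? The forecaster pictured the lone pair of N5 attacking C1 while the bond to N2 gives way. It reasoned that C1 would have to give up part of its amide stabilisation on the way. The forecaster thought that the cyano group should make N5 a poorer nucleophile and push the barrier up. For the end of the step, the forecaster reasoned that the acyl group would leave an alkyl nitrogen with strong amide stabilisation for an aryl nitrogen with weaker amide stabilisation. It thought that the methyl group on the new imine nitrogen would favour the new double bond. The forecaster concluded that these effects should roughly cancel and leave the product less stable than the reactant.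

Now for the numbers: unless something else is named, barriers are counted from the reactant at its lowest located minimum and given in electronic energy, in the gas phase, at ωB97M-V/def2-TZVP//B3LYP-D3(BJ)/def2-SVP. The calculation puts this shift at a 38.7 kcal/mol barrier at ωB97M-V/def2-TZVP//B3LYP-D3(BJ)/def2-SVP in the gas phase, in electronic energy, above the reactant at its lowest located minimum.

The blind forecast of 30.0 kcal/mol for the barrier in electronic energy above the reactant at its lowest located minimum at ωB97M-V/def2-TZVP//B3LYP-D3(BJ)/def2-SVP in the gas phase lies 8.7 kcal/mol under the calculated value.

One saddle point can be quoted in several kinds of energy, so it pays to walk through them one at a time. Zero-point energy comes in next, and the step then shows a 36.5 kcal/mol barrier at ωB97M-V/def2-TZVP//B3LYP-D3(BJ)/def2-SVP in the gas phase, in electronic energy with zero-point energy, above the reactant at its lowest located minimum. Enthalpy brings a 36.6 kcal/mol barrier at ωB97M-V/def2-TZVP//B3LYP-D3(BJ)/def2-SVP in the gas phase, in enthalpy, above the reactant at its lowest located minimum. Free energy, taken harmonically at one atmosphere, gives a 36.4 kcal/mol barrier at ωB97M-V/def2-TZVP//B3LYP-D3(BJ)/def2-SVP in the gas phase, in free energy (harmonic, 1 atm), above the reactant at its lowest located minimum. Handling the low modes after Grimme leaves a 36.4 kcal/mol barrier at ωB97M-V/def2-TZVP//B3LYP-D3(BJ)/def2-SVP in the gas phase, in free energy (low modes after Grimme, 1 atm), above the reactant at its lowest located minimum.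

The standard state of a free energy for a dissolved substance is the reference concentration at which that substance is taken to stand. Moving to that reference with the harmonic treatment gives a 36.4 kcal/mol barrier at ωB97M-V/def2-TZVP//B3LYP-D3(BJ)/def2-SVP in the gas phase, in free energy (harmonic, 1 M), above the reactant at its lowest located minimum. Applying both changes at once gives a 36.4 kcal/mol barrier at ωB97M-V/def2-TZVP//B3LYP-D3(BJ)/def2-SVP in the gas phase, in free energy (low modes after Grimme, 1 M), above the reactant at its lowest located minimum.

And the starting point of the count? The path itself begins at a minimum of its own. The step shows a 37.0 kcal/mol barrier at ωB97M-V/def2-TZVP//B3LYP-D3(BJ)/def2-SVP in the gas phase, in electronic energy, above the minimum at the reactant end of the path.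

Where does the step lead? The path shows a reaction energy of 8.1 kcal/mol at B3LYP-D3(BJ)/def2-SVP in the gas phase, in electronic energy, between the minima at the two ends of the path. The same path has a reaction energy of 7.0 kcal/mol at ωB97M-V/def2-TZVP//B3LYP-D3(BJ)/def2-SVP in the gas phase, in electronic energy, between the minima at the two ends of the path. The step carries a reaction energy of 4.2 kcal/mol at ωB97M-V/def2-TZVP//B3LYP-D3(BJ)/def2-SVP in the gas phase, in electronic energy, between the reactant and the product, each at its lowest located minimum.

The blind forecast of 2.0 kcal/mol for the reaction energy in electronic energy between the reactant and the product, each at its lowest located minimum at ωB97M-V/def2-TZVP//B3LYP-D3(BJ)/def2-SVP in the gas phase lies 2.2 kcal/mol under the calculated value.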